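A: Let us begin with what the forecaster could see. It had the two drawn structures, the list of bonds that change, the method and the medium. It had no energy, no length and no bond order from the calculation.

B: Then read me the structures as they are drawn.

A: The reactant is `C[CH:5]1O[C:4](N)=[CH:7][C:9]1=[O:1]`, a ring of five atoms. C5 bears a methyl group and is joined to the ring oxygen and to C9. C9 bears O1. C4 bears the amino group and is joined to the same ring oxygen and to C7. The product is `C[CH:5]1O[C:4]1(N)[CH:7]=[C:9]=[O:1]`. There C5, C4 and the ring oxygen make a ring of three atoms, and C7, C9 and O1 hang from C4 as a chain.

B: Which bonds must change for that?

A: C5-C4 forms. C5-C9 breaks. As drawn, C4-C7 drops to a single bond and C9-C7 rises to a double bond.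

B: And the shape of the saddle point?

A: The reacting atoms form a ring of four atoms there: C5, C4, C7 and C9.

B: How did the forecaster go on from there?

A: The forecaster pictured C5 moving from C9 to C4 along the three-carbon unit. It reasoned that the ring oxygen should keep C5 and C4 close from the start. The forming bond would therefore need only a short way to travel.

B: What did it think of the energy?

A: The forecaster argued that the amino group and the carbonyl group of the reactant should support each other through C7. It expected this support to be gone in the product. The forecaster judged the small ring and the cumulated chain to be costly as well. The step should therefore run strongly uphill, and the barrier should be high.

B: Did it see any help from the substituents?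

A: The forecaster thought the amino group might steady positive character at C4. It thought the methyl group might steady whatever character C5 carries in flight. Both effects were expected to count for little against the cost.

B: And the place of the saddle point along the path?

A: From the uphill course the forecaster inferred that the saddle point should lie toward the product side. The new bond would be substantially made there, and the old bond would be considerably stretched.

B: Good. Now the computed geometry. What about the new bond?

A: The optimised saddle point has C5-C4 measuring 1.83 Å at the transition state, and at the far minimum one finds C5-C4 measuring 1.49 Å at the product end of the path. On this distance, the blind forecast of 1.85 Å for C5-C4 at the transition state was 0.02 Å too long, which counts as a hit.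

B: And the bond that opens?

A: It starts as C5-C9 measuring 1.55 Å at the reactant end of the path. At the top of the path the calculation finds C5-C9 measuring 2.28 Å at the transition state. The forecast of 2.15 Å for C5-C9 was 0.13 Å too short, which counts as a hit.

B: How far have the two bonds come in terms of bond order? Say what is counted.

A: For that, the charges are IAO charges and the bond orders are of Wiberg's kind, in the IAO basis, at B3LYP-D3(BJ)/def2-SVP. By this count C5-C4 stands at 47% of its change in bond order at the transition state, and C5-C9 stands at 73% of its change in bond order.

B: What is the mean of the two?

A: In the calculation the two forming and breaking bonds have made 60% of their change in bond order on average. Regarding the place of the saddle point, the blind forecast that the transition state would be late holds: the transition state is late.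

B: Does the path show a pause anywhere?

A: The computed path says that along the path the bonds change in one stage, with a synchronicity of 0.79 at the transition state.

B: Then the energies. Under which convention?

A: A word on that: what follows is electronic energy at M06-2X/def2-TZVP on geometries from B3LYP-D3(BJ)/def2-SVP in the gas phase wherever nothing else is named, with each barrier counted from the minimum at the reactant end of the path.

B: How do the two minima compare?

A: The step has a reaction energy in electronic energy between the minima at the two ends of the path at M06-2X/def2-TZVP//B3LYP-D3(BJ)/def2-SVP in the gas phase that comes to 42.7 kcal/mol.

B: And how high is the climb?

A: The computed saddle point stands for a barrier of 75.4 kcal/mol in electronic energy above the minimum at the reactant end of the path at M06-2X/def2-TZVP//B3LYP-D3(BJ)/def2-SVP in the gas phase. For the height, the blind forecast of 52.0 kcal/mol for the barrier in electronic energy above the minimum at the reactant end of the path at M06-2X/def2-TZVP//B3LYP-D3(BJ)/def2-SVP in the gas phase was 23.4 kcal/mol too low.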